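Which bonds have to go in `C[C@@H:2]1[O:4][C:8](=O)[CH2:7][CH:1]=[C:9]1c1ccc(Cl)cc1>>C/[CH:2]=[C:9](/c1ccc(Cl)cc1)[CH:1]=[CH2:7].O=[C:8]=[O:4]`? Two are drawn as breaking, C7-C8 and C2-O4, and both belong to the six-membered ring of the reactant. What has to be made? Every new double bond stands between atoms that are already joined: C7-C1 rises to a double bond, C9-C2 rises to a double bond and O4-C8 rises to a double bond, while C1-C9 drops to a single bond. C2 bears the methyl group, C9 bears the chlorophenyl group and C8 keeps its carbonyl oxygen, so C8 and O4 leave as carbon dioxide, and the other four ring atoms, C2, C9, C1 and C7, make up the diene. The step drawn here, read from left to right, is a retro-hetero-Diels-Alder loss of carbon dioxide from a 3,6-dihydro-2-pyranone to a diene.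

A sceptic needs to know next where the structures come from. The saddle point and the minima on both sides were optimised at B3LYP-D3(BJ)/def2-SVP in the gas phase. The two other levels, M06-2X/def2-TZVP and ωB97M-V/def2-TZVP, are single points on those same structures. Two questions are open. How high does the saddle point stand above the reactant, and how far does that number differ from level to level? Unless something else is named, an energy here is an electronic energy at B3LYP-D3(BJ)/def2-SVP in the gas phase, and a barrier is counted from the reactant at its lowest located minimum.

Start with the shifts. Set against B3LYP-D3(BJ)/def2-SVP, M06-2X/def2-TZVP//B3LYP-D3(BJ)/def2-SVP raises the barrier, counted from the reactant at its lowest located minimum, by 6.8 kcal/mol, both in electronic energy in the gas phase. The other single-point level has to face the same check. Set against B3LYP-D3(BJ)/def2-SVP, ωB97M-V/def2-TZVP//B3LYP-D3(BJ)/def2-SVP raises the barrier, counted from the reactant at its lowest located minimum, by 5.8 kcal/mol, both in electronic energy in the gas phase.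

With the shifts known, what are the barriers themselves? The barrier in electronic energy above the reactant at its lowest located minimum in the gas phase, always with the saddle point and the minima on both sides as optimised at B3LYP-D3(BJ)/def2-SVP, comes to 44.8 kcal/mol at B3LYP-D3(BJ)/def2-SVP, 51.6 kcal/mol at M06-2X/def2-TZVP and 50.6 kcal/mol at ωB97M-V/def2-TZVP.

One question remains: what lies between the two sides once the diene and carbon dioxide stand apart? The level of the geometries returns a 5.4 kcal/mol reaction energy in electronic energy between the separate, relaxed molecules of the two sides at B3LYP-D3(BJ)/def2-SVP in the gas phase. The same two sides carry a 4.6 kcal/mol reaction energy in electronic energy between the separate, relaxed molecules of the two sides at M06-2X/def2-TZVP//B3LYP-D3(BJ)/def2-SVP in the gas phase, and they carry a 5.0 kcal/mol reaction energy in electronic energy between the separate, relaxed molecules of the two sides at ωB97M-V/def2-TZVP//B3LYP-D3(BJ)/def2-SVP in the gas phase.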